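In `CC(C)(C)/[CH:7]=[CH:1]/[CH2:5][Se@@:3](C)=[O:6]>>CC(C)(C)[C@H:7]([O:6][Se:3]C)[CH:1]=[CH2:5]`, C7-O6 forms. C5-Se3 breaks in the same step. As drawn, from left to right, this step is a [2,3]-sigmatropic rearrangement of an allylic sulfoxide or selenoxide (the Mislow-Evans type). The reactant is an open chain with selenium near one end. Se3 carries three substituents as drawn: a methyl group, the oxide oxygen O6 and the methylene carbon C5. C5 is joined to C1, and C1 is joined through a trans double bond to C7, which bears a tert-butyl group and one hydrogen. The chain O6, Se3, C5, C1, C7 runs through four bonds, and the new bond joins its two ends. At the saddle point these reacting atoms form a ring of five atoms. The tert-butyl group stands on C7, the carbon that takes up the oxygen. C5, the carbon that leaves selenium, carries two hydrogens and no other substituent. Three further bonds change along with the two named at the outset. C1-C5 rises to a double bond. C7-C1 drops to a single bond. Se3-O6 drops to a single bond. The product is again an open chain, and what is new in it is the C7-O6 bond and a terminal vinyl group, with C1 doubly bonded to the methylene end C5. C7 now bears the tert-butyl group, one hydrogen, O6 and C1, and O6 links it to Se3, which keeps its methyl group. Each side carries one stereocentre as drawn: Se3 in the reactant, C7 in the product. Counted from the reactant at its lowest located minimum: electronic energies, gas phase, geometries from B3LYP-D3(BJ)/def2-SVP throughout. From M06-2X/def2-TZVP to ωB97M-V/def2-TZVP this step's barrier goes from 14.9 kcal/mol to 14.8 kcal/mol: by -0.1 kcal/mol. Its class, 63 steps computed alike, has a median of +0.4 kcal/mol for that change, with eight of ten from -0.3 kcal/mol to +1.0 kcal/mol: this step lies inside that span. The class's median move, +0.4 kcal/mol, is small: what counts on a next step of this class computed alike is the allowance: the barrier at M06-2X/def2-TZVP with the median added came within 0.7 kcal/mol of the barrier at ωB97M-V/def2-TZVP in eight of ten or more of these steps. This step's own sum, 15.3 kcal/mol, misses its barrier at ωB97M-V/def2-TZVP by 0.5 kcal/mol: within the allowance; without the median added the miss is 0.1 kcal/mol; this step is one of the 63 steps counted.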